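The bonds to be made and broken in `C#[C:7][O:8][CH2:6][O:4]C>>[O:8]=[CH2:6].C#[C:7][O:4]C` are these: O4-C7 forms, O8-C7 breaks and C6-O4 breaks. A carbon-oxygen bond forms, two carbon-oxygen bonds break and a carbon-oxygen single bond becomes a double bond: this step and the other members of its class, steps that start from one molecule, taken from two public data sets and computed anew, share this pattern of bonds. Membership goes by the changing bonds and by which of them share an atom, not by what else the molecule bears; the largest member has 10 non-hydrogen atoms.

What is the starting molecule? It is the open chain `C#[C:7][O:8][CH2:6][O:4]C`. An unlabelled terminal carbon carries one hydrogen and a triple bond to C7. C7 has a single bond to O8, and O8 is joined to the methylene carbon C6. C6 carries two hydrogens and stands between the two oxygens. Its second oxygen, O4, bears a methyl group. Each oxygen has two carbon neighbours, and no atom carries a formal charge.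

Which atoms exchange partners? O8-C7 breaks and C6-O4 breaks, while O4-C7 forms in the same step. All four reacting atoms take part in these changes: at the saddle point C7, O8, C6 and O4 make up a ring of four atoms.

What comes away from the one molecule? Two molecules do. The first is formaldehyde, `[O:8]=[CH2:6]`. C6-O8 rises to a double bond, and O8 has no other neighbour. The second is methoxyacetylene, `C#[C:7][O:4]C`. Its new bond is O4-C7: C7 now bears the triple bond and O4, and O4 links C7 to the methyl group.

The two barriers are taken from the minimum at the reactant end of the path; one level serves throughout, B3LYP-D3(BJ)/def2-SVP, for geometries and harmonic frequencies too; free energies are for an ideal gas at 1 atm, 298.15 K; in this class one molecule passes through the saddle point. A free energy of activation holds more than the electronic barrier: the changes in zero-point energy and thermal enthalpy, and the entropy change times minus the temperature. In electronic energy the barrier is 69.3 kcal/mol, in free energy 67.0 kcal/mol: this step's correction comes to -2.3 kcal/mol. 110 of this class's steps give a median correction of -2.1 kcal/mol; their middle four fifths span -3.4 kcal/mol to -0.9 kcal/mol; the step told here lies inside that range. On a further step of the class take 2.1 kcal/mol off the electronic barrier and keep a margin of 1.3 kcal/mol: that held in at least four of five counted steps. What the median correction gives here, 67.2 kcal/mol, misses the computed 67.0 kcal/mol by 0.2 kcal/mol: inside the margin.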